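In `N#CC(=O)[CH:4]=[O:5]` the reacting carbon C4 is an aldehyde carbon: it bears the hydrogen H4, it is double-bonded to the oxygen O5, and its remaining bond goes to a ketone carbonyl carbon, which in turn carries a cyano group. The product `N#CC([O-])=[C+:4][OH:5]` keeps this chain of heavy atoms. What differs is the place of the hydrogen. The bond C4-H4 breaks and the bond O5-H4 forms, so H4 passes from the carbon to the oxygen directly attached to it. As drawn, O5-C4 drops to a single bond, C4 is left with a formal positive charge and two neighbours, and the former ketone oxygen, now singly bonded, carries a formal negative charge next to a new carbon-carbon double bond. At the saddle point the reacting atoms H4, C4 and O5 form a ring of three atoms.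

The saddle point and the minima on both sides of it were optimised at B3LYP-D3(BJ)/def2-SVP; the other two levels considered enter as single points on those geometries. Two questions are then open. How high is the barrier for this hydrogen shift at the level of the geometries? And by how much do the barrier and the reaction energy move when the level is changed?

On the convention: unless something else is named, an energy here is an electronic energy at B3LYP-D3(BJ)/def2-SVP in the gas phase, and a barrier is counted from the minimum at the reactant end of the path. For the shift of H4 the calculation gives a barrier of 83.9 kcal/mol in electronic energy above the minimum at the reactant end of the path at B3LYP-D3(BJ)/def2-SVP in the gas phase. The product minimum is reached with a reaction energy of 46.7 kcal/mol in electronic energy between the minima at the two ends of the path at B3LYP-D3(BJ)/def2-SVP in the gas phase.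

The other two functionals are taken one at a time. For the hydrogen shift the calculation then gives a barrier of 83.8 kcal/mol in electronic energy above the minimum at the reactant end of the path at M06-2X/def2-TZVP//B3LYP-D3(BJ)/def2-SVP in the gas phase. As for the change, going from B3LYP-D3(BJ)/def2-SVP to M06-2X/def2-TZVP//B3LYP-D3(BJ)/def2-SVP, in electronic energy in the gas phase, moves the barrier, counted from the minimum at the reactant end of the path, by 0.1 kcal/mol, which counts as about the same. The accompanying result for the two end points is a reaction energy of 44.7 kcal/mol in electronic energy between the minima at the two ends of the path at M06-2X/def2-TZVP//B3LYP-D3(BJ)/def2-SVP in the gas phase.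

The remaining functional gives a barrier of 82.2 kcal/mol in electronic energy above the minimum at the reactant end of the path at ωB97M-V/def2-TZVP//B3LYP-D3(BJ)/def2-SVP in the gas phase. Here, going from B3LYP-D3(BJ)/def2-SVP to ωB97M-V/def2-TZVP//B3LYP-D3(BJ)/def2-SVP, in electronic energy in the gas phase, lowers the barrier, counted from the minimum at the reactant end of the path, by 1.7 kcal/mol. For the two end points the calculation yields a reaction energy of 43.9 kcal/mol in electronic energy between the minima at the two ends of the path at ωB97M-V/def2-TZVP//B3LYP-D3(BJ)/def2-SVP in the gas phase.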